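The forecaster had the drawn structures, the list of bonds that change, and the method to be used. It had no energy, no geometry and no bond order from the calculation. What it could see is `C[C:9](=O)[CH2:5][C:3](=O)[O:7]O`, a peroxy acid with a methyl ketone one methylene away from the acyl carbon. The step is `C[C:9](=O)[CH2:5][C:3](=O)[O:7]O>>O=[C:3]=[CH2:5].C[C:9](=O)[O:7]O`. The peroxy oxygen O7 leaves the acyl carbon C3 and ends up on the ketone carbon C9. C9-O7 forms, C3-O7 breaks and C5-C9 breaks. What remains of the C3 and C5 end is `[CH2:5]=[C:3]=O`, and the acetyl group now bonded to O7 is `C[C:9](=O)[O:7]O`. The reacting atoms C3, C5, C9 and O7 make a ring of four atoms at the transition state.

The forecaster reasoned that a fragmentation through so small a ring would suffer from poor orbital overlap and should therefore be costly. It thought that some features would ease the climb. The oxygen next to O7 was expected to make O7 a better nucleophile toward C9. The forecaster argued that the carbonyl oxygen on C9 could take up charge as O7 comes in. It reasoned that the C5 end should be steadied as the cumulated product system develops. On geometry, the forecaster expected the leaving C3-O7 contact to be clearly stretched, and it expected the new C9-O7 contact to be the tighter of the two. The forecaster judged that both distances would be intermediate, and it guessed a central transition state.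

Now to the optimised saddle point, starting with the new bond to the ketone carbon. O7 has closed in, with a C9-O7 distance of 1.66 Å at the transition state, on its way to a C9-O7 distance of 1.36 Å at the product end of the path. For this contact, the blind forecast of 1.70 Å for C9-O7 at the transition state came out 0.04 Å too long, which counts as a hit. The bond that O7 gives up begins with a C3-O7 distance of 1.36 Å at the reactant end of the path and shows a C3-O7 distance of 1.93 Å at the transition state. The forecast of 1.90 Å for C3-O7 came out 0.03 Å too short, which counts as a hit. The carbon-carbon bond on the other side of the ring goes from a C5-C9 distance of 1.53 Å at the reactant end of the path to a C5-C9 distance of 1.94 Å at the transition state.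

How far has each bond come? A word on definitions: bond orders are Wiberg bond orders in the IAO basis and charges are IAO charges, at B3LYP-D3(BJ)/def2-SVP. By that count, C9-O7 stands at 55% of its change in bond order at the transition state, C5-C9 stands at 49% of its change in bond order and C3-O7 stands at 69% of its change in bond order. Over the set, on average the three forming and breaking bonds stand at 58% of their change in bond order. As to where the saddle point sits, the blind forecast that the transition state would be central holds: the transition state is central.

What remains is the cost. For the convention, energies are given in electronic energy at ωB97M-V/def2-TZVP//B3LYP-D3(BJ)/def2-SVP in the gas phase, unless something else is named, and a barrier is counted from the minimum at the reactant end of the path. Getting over this four-atom ring takes a barrier in electronic energy above the minimum at the reactant end of the path at ωB97M-V/def2-TZVP//B3LYP-D3(BJ)/def2-SVP in the gas phase that comes to 60.7 kcal/mol. Regarding that height, the blind forecast of 42.0 kcal/mol for the barrier in electronic energy above the minimum at the reactant end of the path at ωB97M-V/def2-TZVP//B3LYP-D3(BJ)/def2-SVP in the gas phase came out 18.7 kcal/mol too low.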